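The structures come first: `COC(=O)[C:5]1=[C:3](c2cccc([N+](=O)[O-])c2)[CH2:8][N:4]=[N:2][CH2:9]1>>COC(=O)[C:5]([C:3](c1cccc([N+](=O)[O-])c1)=[CH2:8])=[CH2:9].[N:4]#[N:2]`. On seeing them the forecaster thought of a ring that would come apart in one event. What can be read off the drawing to test that thought? The reactant holds a six-membered ring with one carbon-carbon double bond and one nitrogen-nitrogen double bond. C5 carries the ester group, C3 carries the nitroaryl group, and these two atoms share the carbon-carbon double bond. C8 and C9 are methylene carbons, with C8 bonded to N4 and C9 bonded to N2. Two bonds must break, C8-N4 and C9-N2. C8-C3 and C5-C9 rise to double bonds, C3-C5 drops to a single bond, and N2-N4 rises to a triple bond. The step drawn here, read from left to right, is a retro-Diels-Alder loss of dinitrogen from a 3,6-dihydropyridazine to a diene.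

What could be said of the energy and the geometry from this drawing alone? The forecaster reasoned that C8-N4 and C9-N2 would break in concert, with the nitrogen pair leaving as a unit. The forecaster reasoned that the ester group and the nitroaryl group would both become conjugated with the new diene. The forecaster argued that this conjugation and the stability of dinitrogen would make the step strongly downhill. A step like that should pull the transition state toward the reactant side, and the forecaster concluded that the transition state would be early. The carbon-nitrogen bonds should then need only a modest stretch before the system was committed. The forecaster expected the barrier to be rather low.

Three things have to be known before any of this can be weighed: how high the barrier is, how long the two breaking bonds are at the saddle point, and where that saddle point stands between the two ends. First, though, is there one saddle point at all? The path has a single stage, and its transition state has a single imaginary frequency of 523i cm-1.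

Now the energy. Unless something else is named, an energy here is an electronic energy at ωB97M-V/def2-TZVP on geometries from B3LYP-D3(BJ)/def2-SVP in the gas phase, and a barrier is counted from the minimum at the reactant end of the path. How high is the climb? The calculation gives a barrier in electronic energy above the minimum at the reactant end of the path at ωB97M-V/def2-TZVP//B3LYP-D3(BJ)/def2-SVP in the gas phase that comes to 13.3 kcal/mol. The blind forecast of 23.0 kcal/mol for the barrier in electronic energy above the minimum at the reactant end of the path at ωB97M-V/def2-TZVP//B3LYP-D3(BJ)/def2-SVP in the gas phase was 9.7 kcal/mol too high. And what lies at the other end of the path? The computed step has a reaction energy of -37.7 kcal/mol in electronic energy between the minima at the two ends of the path at ωB97M-V/def2-TZVP//B3LYP-D3(BJ)/def2-SVP in the gas phase.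

Next comes the geometry, and a stretch can only be judged from its starting point. The path opens with C8-N4 measuring 1.50 Å at the reactant end of the path and C9-N2 measuring 1.50 Å. The optimised saddle point has C8-N4 measuring 1.92 Å at the transition state. The forecast of 2.05 Å for C8-N4 was 0.13 Å too long, which counts as a hit. On the other side of the ring stands C9-N2 measuring 1.77 Å. The forecast of 2.00 Å for C9-N2 was 0.23 Å too long.

Lengths alone leave open what has become of the bonding. By bond order is meant the Wiberg bond order in the IAO basis, by charge the IAO charge, at B3LYP-D3(BJ)/def2-SVP. The two breaking bonds stand at a C8-N4 bond order of 0.52 at the transition state and a C9-N2 bond order of 0.61. Within the carbon chain the calculation shows a C8-C3 bond order of 1.32, a C5-C9 bond order of 1.24 and a C3-C5 bond order of 1.43. Between the nitrogens lies an N2-N4 bond order of 2.38.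

Does charge shift on the departing pair? N2 carries -0.08 e on N2 at the reactant end of the path and -0.04 e on N2 at the transition state. N4 carries -0.09 e on N4 at the reactant end of the path and -0.05 e on N4 at the transition state.

How far has each breaking bond come along its own change? C8-N4 has made 45% of its change in bond order, and C9-N2 has made 36% of its change in bond order. On average the two breaking bonds stand at 40% of their change in bond order, with a synchronicity of 0.88 at the transition state. What does the motion across the saddle point involve? C8-N4 makes up 55% of the stretching of the two breaking bonds in the imaginary mode, and C9-N2 makes up 45% of the stretching of the two breaking bonds in the imaginary mode.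

Where, then, does the saddle point stand between the two ends? The blind forecast that the transition state would be early does not hold: the transition state is central.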